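The reactant `CCO[C@H:1]1[O:4][O:6][O:5][C@@H:8]1C` is a five-membered ring made of two carbon atoms and a chain of three oxygen atoms. C1 carries an ethoxy group and is bonded to O4; C8 carries a methyl group and is bonded to O5; O6 sits between O4 and O5. In the step `CCO[C@H:1]1[O:4][O:6][O:5][C@@H:8]1C>>C/[CH:8]=[O+:5]\[O-:6].CCO[CH:1]=[O:4]` the bond C8-C1 breaks and the bond O6-O4 breaks, so the ring falls into two molecules. C8-O5 rises to a double bond in `C/C=[O+]\[O-]`, and O4-C1 rises to a double bond in `CCOC=O`.

The forecaster reasoned that a lone pair of the ethoxy oxygen could push electron density toward C1 as the carbon-carbon bond stretches. The methyl group on C8 was expected to stabilise the other fragment. The forecaster argued that weak oxygen-oxygen bonds and this polarisation should make the climb easier than in an unsubstituted ring of the same type. For the energy of reaction, the forecaster assumed that the unsubstituted case would be close to thermoneutral. It reasoned that conjugation of the ethoxy oxygen with the new carbonyl group should add stabilisation on the product side, so that the step would release energy.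

A convention comes before any number: what follows is electronic energy at ωB97M-V/def2-TZVP on geometries from B3LYP-D3(BJ)/def2-SVP in the gas phase wherever nothing else is named, with each barrier counted from the reactant at its lowest located minimum. For the saddle point the calculation finds a barrier in electronic energy above the reactant at its lowest located minimum at ωB97M-V/def2-TZVP//B3LYP-D3(BJ)/def2-SVP in the gas phase that comes to 22.7 kcal/mol. On the height of the climb, the blind forecast of 13.0 kcal/mol for the barrier in electronic energy above the reactant at its lowest located minimum at ωB97M-V/def2-TZVP//B3LYP-D3(BJ)/def2-SVP in the gas phase was 9.7 kcal/mol too low. The two separated products give a reaction energy in electronic energy between the separate, relaxed molecules of the two sides at ωB97M-V/def2-TZVP//B3LYP-D3(BJ)/def2-SVP in the gas phase that comes to -12.9 kcal/mol. The blind forecast of -9.0 kcal/mol for the reaction energy in electronic energy between the separate, relaxed molecules of the two sides at ωB97M-V/def2-TZVP//B3LYP-D3(BJ)/def2-SVP in the gas phase was 3.9 kcal/mol too high.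

The same saddle point can be quoted in other kinds of energy. Zero-point energy is the vibrational energy that a molecule keeps even in its lowest vibrational state. With this term included, going from electronic energy to electronic energy with zero-point energy at B3LYP-D3(BJ)/def2-SVP in the gas phase lowers the barrier, counted from the reactant at its lowest located minimum, by 1.5 kcal/mol. The thermal terms come next, and going from electronic energy to enthalpy at B3LYP-D3(BJ)/def2-SVP in the gas phase lowers the barrier, counted from the reactant at its lowest located minimum, by 1.5 kcal/mol. The harmonic treatment at the standard pressure yields a barrier in free energy (harmonic, 1 atm) above the reactant at its lowest located minimum at ωB97M-V/def2-TZVP//B3LYP-D3(BJ)/def2-SVP in the gas phase that comes to 21.5 kcal/mol. Changing the standard state alone leaves a barrier in free energy (harmonic, 1 M) above the reactant at its lowest located minimum at ωB97M-V/def2-TZVP//B3LYP-D3(BJ)/def2-SVP in the gas phase that comes to 21.5 kcal/mol. With the other treatment of the low modes, the result is a barrier in free energy (low modes after Grimme, 1 atm) above the reactant at its lowest located minimum at ωB97M-V/def2-TZVP//B3LYP-D3(BJ)/def2-SVP in the gas phase that comes to 21.3 kcal/mol. ωB97M-V/def2-TZVP puts the barriers of this class too high, and here B3LYP-D3(BJ)/def2-SVP happens to be the better guide: in the gas phase it gives this step an electronic barrier of 11.7 kcal/mol above the reactant at its lowest located minimum.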